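`[CH:9]#[N+:3][S-:4].C[C:1]#[CH:7]>>C[c:1]1[cH:9][n:3][s:4][cH:7]1`

`[CH:9]#[N+:3][S-:4].CO[C:1]#[CH:7]>>CO[c:1]1[cH:9][n:3][s:4][cH:7]1`

One class holds both reactions shown: taken from left to right as drawn, either one is a 1,3-dipolar cycloaddition of a nitrile sulfide to an alkyne.

The single change between the two structures is the group on C1: a methyl group in the methyl member, a methoxy group in the methoxy member. On the left-hand side of each reaction stand two molecules: the nitrile sulfide, with the chain C9, N3, S4, and the alkyne, with C1 and C7 joined by a triple bond. On the right-hand side stands one molecule, which holds a five-membered ring. The new bonds in that ring are C9-C1 and S4-C7, and no bond of the left-hand side is gone. C9-N3 and C1-C7, each triple on the left-hand side, are ring bonds on the right-hand side. The changed group stands directly on C1, an atom of the new bond C9-C1; on the right-hand side C1 is a ring atom bonded to C7 and C9. The atom attached to C1 is carbon in the methyl member and oxygen in the methoxy member.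

Reactants and products keep their gas-phase structures, and the solvent model is applied to these in a single-point calculation; only the medium changes; the reaction energies stay electronic and at B3LYP-D3(BJ)/def2-SVP; which member has the lower, that is the more negative, reaction energy is said only for differences above 1.0 kcal/mol; for both members the reaction energy is taken between the separate, relaxed molecules of the two sides, right-hand side less left-hand side.

In the gas phase the methyl member shows a reaction energy of -82.6 kcal/mol, the methoxy member one of -90.2 kcal/mol; the difference comes to 7.6 kcal/mol, and the lower value belongs to the methoxy member.

In a conductor-like polarizable continuum model of acetonitrile, -78.6 kcal/mol is computed as the reaction energy of the methyl member, -86.2 kcal/mol as that of the methoxy member; the difference comes to 7.6 kcal/mol, and the lower value belongs to the methoxy member.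

On paper, the methoxy member's reaction forwards and the methyl member's backwards add up to an exchange, whose energy is the methoxy member's reaction energy less the methyl member's.

The shifts from the gas phase to the conductor-like model of acetonitrile are +4.0 kcal/mol (the methyl member) and +4.0 kcal/mol (the methoxy member): the difference stays at -7.6 kcal/mol, the same to the tenth.

The count for this class covers 434 pairs built from 325 reactions: one reaction energy shifts by 3.4 kcal/mol and a pair's difference by 0.4 kcal/mol (median sizes); in eight pairs out of ten the difference changes by 0.9 kcal/mol at most; for the 229 pairs that can be ranked in the gas phase, the ranking in the conductor-like model of acetonitrile is the same in 196, reversed in 6 and too close to call in 27; this pair was itself counted for the class.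

For one more pair from the class, the difference in the gas phase serves as the estimate in the conductor-like model of acetonitrile, to within 0.9 kcal/mol eight times out of ten; the ranking is kept in 196 of 229 ranked pairs; single reaction energies are shifted at least twice as much, 3.4 kcal/mol against 0.4 kcal/mol in the median; what is measured is the change of medium, not the error of the continuum model.

In this pair the difference is the same to the tenth at both settings, within the rule's 0.9 kcal/mol; and the methoxy member keeps the lower reaction energy from the gas phase to the conductor-like model of acetonitrile.

How often such an estimate holds was counted on some computed cases of the class; for further cases it may hold less often.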